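The two reactants are `[H]/N=[C:7](\C)[OH:1]` and `C=[C:2]=[O:5]`. In the first, C7 carries a methyl group, a doubly bonded nitrogen that bears a hydrogen, and the hydroxyl oxygen O1. In the second, C2 stands between a terminal methylene group and the oxygen O5, doubly bonded to each. The product is `[H]/N=C(\C)OC(=C)O`.

Which bonds must change? Written with labels, the step is `[H]/N=[C:7](\C)[OH:1].C=[C:2]=[O:5]>>[H]/N=[C:7](\C)[O:5][C:2](=C)[OH:1]`. The bond C2-O1 forms and the bond C7-O5 forms, while C7-O1 breaks. As drawn, C2-O5 drops to a single bond. O1 keeps its hydrogen throughout. The reacting atoms C7, O1, C2 and O5 form a ring of four atoms at the transition state.

What would one expect from these structures alone? A forecaster reasoned that C2 should take up a lone pair of O1 readily, so that C2-O1 would be the first bond to change. It reasoned that O5 would turn to C7 only once it had become negatively polarised. The forecaster expected the loss of C7-O1 to be the hardest part and to trail the new bond at C2. It pictured a transition state near the middle of the path, with the ring partly assembled, and it thought that the remaining oxygen transfer would read as a second distinct stage. For the barrier the forecaster weighed the cost of the small ring and of the bond to be broken against the reactivity that C2 should have.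

Two conventions are needed for what comes next. For the bonds, charges are IAO charges and bond orders are Wiberg bond orders in the IAO basis. For the energies, energies are given in electronic energy at B3LYP-D3(BJ)/def2-SVP in the gas phase, unless something else is named, and a barrier is counted from the complex of the two partners.

Where do the four ring atoms stand on the climb? The place to look is the pair of bonds at O1, the one to C2 and the one to C7, beside the contact of O5 with C7. In the calculation, 26% into the stretch of the path in which the bonds change, the electronic energy at B3LYP-D3(BJ)/def2-SVP in the gas phase stands at 50.1 kcal/mol above the complex of the two partners; C2-O1 is 1.56 Å long (bond order 0.66), C7-O5 is 2.00 Å long (0.21), C7-O1 is 1.64 Å long (0.65).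

Where does the top of the path lie? According to the computed path, the transition state comes at 31% of the stretch of the path in which the bonds change. Regarding its position, the blind forecast that the transition state would be central holds: judged by how far the bond changes have come, the transition state is central.

How do the three bonds compare at that top? The bond orders there say that C2-O1 is further along than C7-O5 at the transition state, and at the transition state, C7-O5 is less advanced than C7-O1.

Do the bonds change one after the other? As to the sequence, the blind forecast that C2-O1 would change before C7-O1 along the path has the numbers leaning in its favour: on the climb they put C2-O1 ahead, though not by enough on every measure for a firm call. The forecast that the path would run in two stages holds: the path runs in two stages through a single transition state, with no minimum between them.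

How high is the top? The path itself has a barrier in electronic energy above the complex of the two partners at B3LYP-D3(BJ)/def2-SVP in the gas phase that comes to 52.9 kcal/mol. On the same geometries the second method finds a barrier in electronic energy above the complex of the two partners at ωB97M-V/def2-TZVP//B3LYP-D3(BJ)/def2-SVP in the gas phase that comes to 53.8 kcal/mol. On the height, then: the blind forecast of 30.0 kcal/mol for the barrier in electronic energy above the complex of the two partners at B3LYP-D3(BJ)/def2-SVP in the gas phase lies 22.9 kcal/mol under the calculated value.

What remains is the product end, where the thing to look at is the distance of O1 from C7 and the two bonds that now join the fragments. There, 99% into the stretch of the path in which the bonds change, the electronic energy at B3LYP-D3(BJ)/def2-SVP in the gas phase stands at 0.5 kcal/mol above the complex of the two partners; C2-O1 is 1.35 Å long (bond order 1.08), C7-O5 is 1.37 Å long (0.99), C7-O1 is 2.63 Å long (0.01).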